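`[CH3:3][OH:5].C/[N:4]=[CH:2]/c1cccc(OC(F)(F)F)c1`

Notes on this step, reading the drawing before anything else. C3 is the carbon of the alcohol: it bears O5, O5 bears H5, and H3 is one of the three hydrogens on C3. On the other partner C2 and N4 are joined by a double bond. N4 bears a methyl group, and C2 bears one hydrogen and an aryl ring with a trifluoromethoxy group in the meta position.

The whole step as drawn: `[CH3:3][OH:5].C/[N:4]=[CH:2]/c1cccc(OC(F)(F)F)c1>>[CH2:3]=[O:5].C[NH:4][CH2:2]c1cccc(OC(F)(F)F)c1`.

The step drawn here, read from left to right, is an uncatalysed transfer of two hydrogens from an alcohol to an imine.

From the drawing, H3-C2 forms, H5-N4 forms, H3-C3 breaks, O5-H5 breaks, C3-O5 rises to a double bond and C2-N4 drops to a single bond.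

From these structures the forecaster reasoned that H5 was acidic and N4 a good base, and that the move of H5 to N4 should be cheap. It expected that move to run ahead of the rest. The forecaster reasoned that O5 would then carry alkoxide-like charge and would push electron density toward H3. The forecaster concluded that O5-H5 should be well on its way to breaking before H3 left C3. It pictured two stages within one saddle. The forecaster judged the oxidation of the alcohol and the reduction of the imine to be roughly balanced in energy, so the transition state should be central. The forecaster argued that moving H3 off a saturated carbon with no catalyst should be costly.

Now the calculation. Conventions for these notes: energies are given in electronic energy at B3LYP-D3(BJ)/def2-SVP in the gas phase, unless something else is named, and a barrier is counted from the complex of the two partners. The bond orders are of Wiberg's kind, in the IAO basis.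

Start by looking at H5-N4 and H3-C2: at 1% of the stretch of the path in which the bonds change the electronic energy at B3LYP-D3(BJ)/def2-SVP in the gas phase is 15.3 kcal/mol above the complex of the two partners, with H3-C2 at 1.95 Å (bond order 0.04), H5-N4 at 1.58 Å (0.16), H3-C3 at 1.11 Å (0.91), O5-H5 at 0.99 Å (0.72).

Where does the transition state lie? The transition state comes at 46% of the stretch of the path in which the bonds change. The blind forecast that the transition state would be central holds: judged by how far the bond changes have come, the transition state is central.

In the calculation the transition state carries a 35.1 kcal/mol barrier in electronic energy above the complex of the two partners at B3LYP-D3(BJ)/def2-SVP in the gas phase. Beside it stands a 40.2 kcal/mol barrier in electronic energy above the complex of the two partners at ωB97M-V/def2-TZVP//B3LYP-D3(BJ)/def2-SVP in the gas phase. On the height of the climb: the blind forecast of 40.0 kcal/mol for the barrier in electronic energy above the complex of the two partners at B3LYP-D3(BJ)/def2-SVP in the gas phase came out 4.9 kcal/mol too high.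

Do the bonds change together or one after the other? Along the path H5-N4 changes before H3-C3, and along the path H5-N4 changes before H3-C2. For the two breaking bonds, O5-H5 is half changed at 34% of the stretch of the path in which the bonds change, and H3-C3 is half changed at 52% of that stretch. For the two forming bonds, H5-N4 is half changed at 34% of that stretch, and H3-C2 is half changed at 54% of that stretch. As for the sequence, the blind forecast that O5-H5 would change before H3-C3 along the path holds: along the path H3-C3 lags behind O5-H5. The forecast that the path would run in two stages does not hold: the path runs in one stage.

Now look at H3-C2 and H5-N4 once more: at 96% of the stretch of the path in which the bonds change the electronic energy at B3LYP-D3(BJ)/def2-SVP in the gas phase is 17.9 kcal/mol above the complex of the two partners, with H3-C2 at 1.13 Å (bond order 0.84), H5-N4 at 1.02 Å (0.86), H3-C3 at 1.92 Å (0.07), O5-H5 at 1.81 Å (0.05).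

At 96% of that stretch the path is not yet at its end: the energy there lies 11.4 kcal/mol above the minimum at the product end of the path. The calculation gives a reaction energy in electronic energy between the minima at the two ends of the path at B3LYP-D3(BJ)/def2-SVP in the gas phase that comes to 6.5 kcal/mol.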